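A student asks: in `O=[N+]([O-])c1cc[c:5]([O:3]/[CH:1]=[N:6]/c2ccccc2)cc1>>O=[N+]([O-])c1cc[c:5]([N:6](c2ccccc2)[CH:1]=[O:3])cc1`, which bonds have to be made and broken, and what does each reacting atom carry at either end?

The step drawn here, read from left to right, is a Chapman rearrangement.

C5-N6 has to form and C5-O3 has to break: C5 passes from O3 to N6. Take the reactant, an aryl imidate. C5 is a carbon of a six-membered benzene ring, it bears no hydrogen, and the ring carries a nitro group on the carbon para to C5. That nitro group is drawn with two formal charges, plus on its nitrogen and minus on one of its oxygens, and the molecule as a whole is neutral. O3 links two carbons, C5 on one side and C1 on the other. C1 carries one hydrogen and is doubly bonded to N6. N6 has one other partner, an unsubstituted phenyl ring.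

Now the product, a formamide. N6 has three carbon neighbours: C5, C1 and a carbon of the phenyl ring. Both aryl rings stand on this one nitrogen. O3 has C1 as its only neighbour. O3-C1 rises to a double bond, and C1-N6 drops to a single bond. C1 bears O3, N6 and its hydrogen.

No structure was relaxed in a solvent model: each such model acts on the gas-phase geometries as they are; all barriers rest on electronic energies from B3LYP-D3(BJ)/def2-SVP; barriers are heights above the reactant at its lowest located minimum. This step's barrier is 40.7 kcal/mol in the gas phase and 36.0 kcal/mol in a conductor-like polarizable continuum model of acetonitrile; that makes a shift of -4.7 kcal/mol. In the class as counted, 151 steps, eight of ten shifts lie from -3.5 kcal/mol to -1.1 kcal/mol, around a median of -2.1 kcal/mol; this step belongs to those counted and lies below that span. If a further step of this class is in question, take 2.1 kcal/mol off its barrier in the gas phase to estimate the one in the conductor-like model of acetonitrile; that estimate has a margin of 1.4 kcal/mol, the span's greatest distance from the median; the margin tells how well the one medium's barrier can stand in for the other's, nothing on the continuum model's accuracy; the margin of this class is larger than half of its median shift (1.4 kcal/mol against 2.1 kcal/mol): in eight of ten counted steps the barrier shifts the same way, by -3.5 kcal/mol at one end and -1.1 kcal/mol at the other. Taking this step as the case, 40.7 kcal/mol less 2.1 kcal/mol is 38.6 kcal/mol; computed in the conductor-like model of acetonitrile, the barrier is 36.0 kcal/mol, a distance of 2.6 kcal/mol, outside the margin; with nothing taken off the gap would be 4.7 kcal/mol.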